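I start from the drawing. `Cc1c(F)c([N+](=O)[O-])cc(C(=O)Nc2cc(C(=O)Oc3ccccc3)cc[c:6]2[N:1]2[CH2:4][CH2:3][N:7]([CH3:2])[CH2:8][CH2:5]2)c1Cl` I begin at the methyl group on the far benzene ring. Walking round that ring, I pass a fluorine, then a nitro group, then a ring hydrogen. Next comes the carbon that holds the amide carbonyl, with a chlorine on the carbon after it. The amide nitrogen leads me to the second benzene ring. That ring carries a phenyl ester further round. The carbon holding the amide nitrogen has C6 as its neighbour. C6 bonds to N1, and here the moving part begins. I trace it: N1-C4, C4-C3, C3-N7, N7-C8, C8-C5, and C5 back to N1. The ring carbons are plain methylene groups. N7 carries a methyl group, C2. N1 carries the aryl ring through C6, with the amide beside that link. The drawing gives me bonds and leaves the fold open. Which chair does the ring start from? Where does the ring end up? What happens to the bond angles at N1 and N7? What does the trip cost in energy? The step is a piperazine ring leaving its chair. The chair is the one in which C2 on N7 is equatorial and C6 on N1 is equatorial. The ring starts as a chair and ends as a twist-boat. The total of the bond angles around N1 is about 340° in the chair, 340° at the top of the barrier and about 345° in the twist-boat. The sum of the three bond angles at N7 moves from about 335° through 347° at the top of the barrier to about 340°. Barriers are gas-phase electronic energies above the starting form. The neural network potential OrbMol v2 stands in for ωB97M-V/def2-TZVPD throughout; only one starting conformer was followed. The ring makes a climb of 13.5 kcal/mol to the saddle point. The end lies 8.7 kcal/mol above the start. I also write down a return barrier of 4.8 kcal/mol. This is the first leg of a ring inversion; the way on to the other chair was not computed.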